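Starting from `COC(=O)OC/[C:5]([CH2:4]OC(=O)OC)=[O+:6]/[O-:1]>>COC(=O)OC/[C:5](=[CH:4]\OC(=O)OC)[O:6][OH:1]`, there are two bonds to settle: H4-O1 has to form and H4-C4 has to break. As drawn, from left to right, this step is a 1,4-shift of a hydrogen from the syn alkyl group of a carbonyl oxide to its end oxygen.

I read this the way I read any scheme, by asking what moves and what stays put. C4 is a methylene carbon that carries a methyl carbonate group through oxygen, and it hands over one of its two hydrogens, H4. C5 is the carbon of the carbonyl oxide, joined to O6, which has the formal positive charge. O1 is the end oxygen, with the formal negative charge, and it takes up H4. In the drawn product C4-C5 rises to a double bond and C5-O6 drops to a single bond, and both formal charges are gone. The second carbonate group, on the methylene arm of C5, is drawn alike on both sides.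

How high is the barrier for carrying H4 across from C4 to O1? How far does that number differ from level to level on the same structures? And what reaction energy goes with each level?

The saddle point and the minima on both sides were optimised at B3LYP-D3(BJ)/def2-SVP, in the gas phase. Every other level here is a single point on those structures. Barriers are counted from the reactant at its lowest located minimum; unless something else is named they are given in electronic energy, in the gas phase, at B3LYP-D3(BJ)/def2-SVP.

Getting H4 across from C4 to O1 costs a 16.7 kcal/mol barrier in electronic energy above the reactant at its lowest located minimum at B3LYP-D3(BJ)/def2-SVP in the gas phase. Now the other levels, taken functional by functional and basis set by basis set. The same saddle point carries a 16.7 kcal/mol barrier in electronic energy above the reactant at its lowest located minimum at B3LYP/def2-SVP//B3LYP-D3(BJ)/def2-SVP in the gas phase. Changing the basis set brings an 18.4 kcal/mol barrier in electronic energy above the reactant at its lowest located minimum at B3LYP-D3(BJ)/def2-TZVP//B3LYP-D3(BJ)/def2-SVP in the gas phase. Another basis set again brings a 19.5 kcal/mol barrier in electronic energy above the reactant at its lowest located minimum at B3LYP/6-31G(d)//B3LYP-D3(BJ)/def2-SVP in the gas phase. A different functional on that basis set gives a 19.1 kcal/mol barrier in electronic energy above the reactant at its lowest located minimum at M06-2X/6-31G(d)//B3LYP-D3(BJ)/def2-SVP in the gas phase. The last of the levels comes out at a 16.9 kcal/mol barrier in electronic energy above the reactant at its lowest located minimum at ωB97M-V/def2-TZVP//B3LYP-D3(BJ)/def2-SVP in the gas phase.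

Now the other end of the step. Carbonyl oxide to drawn product comes with a reaction energy of -21.4 kcal/mol in electronic energy between the separate, relaxed molecules of the two sides at B3LYP-D3(BJ)/def2-SVP in the gas phase. The same pair of minima gives a reaction energy of -24.4 kcal/mol in electronic energy between the separate, relaxed molecules of the two sides at B3LYP/def2-SVP//B3LYP-D3(BJ)/def2-SVP in the gas phase. Next stands a reaction energy of -20.9 kcal/mol in electronic energy between the separate, relaxed molecules of the two sides at B3LYP-D3(BJ)/def2-TZVP//B3LYP-D3(BJ)/def2-SVP in the gas phase. Then comes a reaction energy of -20.9 kcal/mol in electronic energy between the separate, relaxed molecules of the two sides at B3LYP/6-31G(d)//B3LYP-D3(BJ)/def2-SVP in the gas phase. After that there is a reaction energy of -21.7 kcal/mol in electronic energy between the separate, relaxed molecules of the two sides at M06-2X/6-31G(d)//B3LYP-D3(BJ)/def2-SVP in the gas phase. Closing the row is a reaction energy of -22.1 kcal/mol in electronic energy between the separate, relaxed molecules of the two sides at ωB97M-V/def2-TZVP//B3LYP-D3(BJ)/def2-SVP in the gas phase.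

Back to the barrier, with the shifts taken in the same order as before. As for the dispersion term, at B3LYP-D3(BJ)/def2-SVP, in electronic energy, the D3(BJ) dispersion term moves the barrier, counted from the reactant at its lowest located minimum, by 0.0 kcal/mol, which counts as about the same. Turning to the basis set, set against B3LYP-D3(BJ)/def2-SVP, B3LYP-D3(BJ)/def2-TZVP//B3LYP-D3(BJ)/def2-SVP raises the barrier, counted from the reactant at its lowest located minimum, by 1.7 kcal/mol, both in electronic energy in the gas phase. Taking the next level in line, set against B3LYP-D3(BJ)/def2-SVP, B3LYP/6-31G(d)//B3LYP-D3(BJ)/def2-SVP raises the barrier, counted from the reactant at its lowest located minimum, by 2.8 kcal/mol, both in electronic energy in the gas phase. For the next functional, set against B3LYP-D3(BJ)/def2-SVP, M06-2X/6-31G(d)//B3LYP-D3(BJ)/def2-SVP raises the barrier, counted from the reactant at its lowest located minimum, by 2.4 kcal/mol, both in electronic energy in the gas phase. And for the final level in line, set against B3LYP-D3(BJ)/def2-SVP, ωB97M-V/def2-TZVP//B3LYP-D3(BJ)/def2-SVP moves the barrier, counted from the reactant at its lowest located minimum, by 0.2 kcal/mol, which counts as about the same, both in electronic energy in the gas phase.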